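Only hydrogen atoms sit on the two carbon ends of the ylide, and one methylene group stands next to the triple bond of the alkyne, in the reaction as drawn: `[CH:2]#[N+:4][CH2-:9].COc1ccc(C[C:7]#[CH:6])cc1>>COc1ccc(C[C:7]2=[CH:6][CH:2]=[N:4][CH2:9]2)cc1`. The step drawn here, read from left to right, is a 1,3-dipolar cycloaddition of a nitrile ylide to an alkyne. The nitrile ylide `[CH:2]#[N+:4][CH2-:9]` is a chain of three heavy atoms. C2 carries one hydrogen and a triple bond to N4; N4 bears the formal positive charge; C9, at the other end, carries two hydrogens and the formal negative charge. The alkyne `COc1ccc(C[C:7]#[CH:6])cc1` has its triple bond between C6 and C7. C6 is the terminal carbon and holds one hydrogen. C7 holds the methylene group, which links the alkyne to a benzene ring, and that ring carries a methoxy group para to the link. One carbon atom stands between C7 and the benzene ring, and neither the ring nor its methoxy group is bonded to a reacting atom. Two bonds form between the molecules: C2-C6 joins the hydrogen-bearing end of the ylide to the terminal alkyne carbon, and C9-C7 joins the methylene end of the ylide to the alkyne carbon with the substituent. C6-C7 drops to a double bond. The product `COc1ccc(C[C:7]2=[CH:6][CH:2]=[N:4][CH2:9]2)cc1` holds a new five-membered ring with one nitrogen atom, in which C2 bears one hydrogen and a double bond to N4, C6 one hydrogen and the double bond to C7, C7 the para-methoxybenzyl group, and C9 two hydrogens between N4 and C7; the molecule is neutral as drawn. Barriers from the separated molecules, in electronic energy, in the gas phase, on geometries optimised at B3LYP-D3(BJ)/def2-SVP. This step's barrier reads 9.4 kcal/mol at M06-2X/def2-TZVP and 8.8 kcal/mol at ωB97M-V/def2-TZVP, a move by -0.6 kcal/mol. Over 31 steps of the class, computed alike, that change has a median of -0.3 kcal/mol; its middle eight tenths run from -0.8 kcal/mol to +0.3 kcal/mol: this step lies inside that span. Between M06-2X/def2-TZVP and ωB97M-V/def2-TZVP the class's median move is small, -0.3 kcal/mol: on a next step of this class computed alike it is the allowance that counts: 0.6 kcal/mol around the barrier at M06-2X/def2-TZVP with the median added, as in eight of ten or more of these steps. For this step the sum is 9.1 kcal/mol and the barrier at ωB97M-V/def2-TZVP 8.8 kcal/mol: 0.3 kcal/mol apart, within the allowance; taken as it is, the barrier at M06-2X/def2-TZVP misses that at ωB97M-V/def2-TZVP by 0.6 kcal/mol; this step is itself among the 31 steps counted.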